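`C[C:7](=[O:4])[SiH2:9]c1cccc(F)c1`

The reacting carbon, C7, carries a methyl group, is double-bonded to O4 and is joined to Si9. Si9 holds two hydrogens and a phenyl ring, and the ring bears a fluorine at the position meta to silicon. The step is drawn as `C[C:7](=[O:4])[SiH2:9]c1cccc(F)c1>>C[C:7][O:4][SiH2:9]c1cccc(F)c1`. The step drawn here, read from left to right, is a 1,2-shift of silicon from carbon to oxygen in an acylsilane. Read from the two sides, Si9-O4 forms, Si9-C7 breaks and C7-O4 drops to a single bond. The methyl group stays on C7, the ring and both hydrogens stay on Si9, and O4 now links C7 to Si9. The saddle point and the minima on both sides were optimised at B3LYP-D3(BJ)/def2-SVP in the gas phase; each other level in this discussion is a single point on those optimised structures. The drawing leaves two matters open. How high is the saddle point between these two structures, and how far does that figure differ from level to level? What separates the two sides in energy? Unless something else is named, an energy here is an electronic energy at B3LYP-D3(BJ)/def2-SVP in the gas phase, and a barrier is counted from the reactant at its lowest located minimum.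

The differences come first, each taken from the geometry's own level, and they concern this one saddle point and name no level as right. The dispersion term is the first thing to isolate. At B3LYP-D3(BJ)/def2-SVP, in electronic energy, the D3(BJ) dispersion term raises the barrier, counted from the reactant at its lowest located minimum, by 1.2 kcal/mol. Next the basis set changes while the rest of the level stays as it is. Set against B3LYP-D3(BJ)/def2-SVP, B3LYP-D3(BJ)/6-31G(d)//B3LYP-D3(BJ)/def2-SVP lowers the barrier, counted from the reactant at its lowest located minimum, by 2.1 kcal/mol, both in electronic energy in the gas phase. Two levels then bring in other functionals, one on the same basis set and one on another basis set. Set against B3LYP-D3(BJ)/def2-SVP, ωB97X-D/def2-SVP//B3LYP-D3(BJ)/def2-SVP moves the barrier, counted from the reactant at its lowest located minimum, by 0.2 kcal/mol, which counts as about the same, both in electronic energy in the gas phase. Set against B3LYP-D3(BJ)/def2-SVP, ωB97M-V/def2-TZVP//B3LYP-D3(BJ)/def2-SVP lowers the barrier, counted from the reactant at its lowest located minimum, by 7.9 kcal/mol, both in electronic energy in the gas phase.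

With those differences in hand, what are the barriers themselves? Taken in the same order, the series opens with a 36.5 kcal/mol barrier in electronic energy above the reactant at its lowest located minimum at B3LYP-D3(BJ)/def2-SVP in the gas phase. Next stands a 35.3 kcal/mol barrier in electronic energy above the reactant at its lowest located minimum at B3LYP/def2-SVP//B3LYP-D3(BJ)/def2-SVP in the gas phase. The calculation then places the step at a 34.4 kcal/mol barrier in electronic energy above the reactant at its lowest located minimum at B3LYP-D3(BJ)/6-31G(d)//B3LYP-D3(BJ)/def2-SVP in the gas phase. The series continues with a 36.3 kcal/mol barrier in electronic energy above the reactant at its lowest located minimum at ωB97X-D/def2-SVP//B3LYP-D3(BJ)/def2-SVP in the gas phase. It closes with a 28.6 kcal/mol barrier in electronic energy above the reactant at its lowest located minimum at ωB97M-V/def2-TZVP//B3LYP-D3(BJ)/def2-SVP in the gas phase.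

There remains the energy between the two sides of the drawing, again in the same order of levels. The series begins with a reaction energy in electronic energy between the separate, relaxed molecules of the two sides at B3LYP-D3(BJ)/def2-SVP in the gas phase that comes to 34.2 kcal/mol. Next stands a reaction energy in electronic energy between the separate, relaxed molecules of the two sides at B3LYP/def2-SVP//B3LYP-D3(BJ)/def2-SVP in the gas phase that comes to 32.8 kcal/mol. Then comes a reaction energy in electronic energy between the separate, relaxed molecules of the two sides at B3LYP-D3(BJ)/6-31G(d)//B3LYP-D3(BJ)/def2-SVP in the gas phase that comes to 33.6 kcal/mol. The computed series continues with a reaction energy in electronic energy between the separate, relaxed molecules of the two sides at ωB97X-D/def2-SVP//B3LYP-D3(BJ)/def2-SVP in the gas phase that comes to 35.0 kcal/mol. It ends with a reaction energy in electronic energy between the separate, relaxed molecules of the two sides at ωB97M-V/def2-TZVP//B3LYP-D3(BJ)/def2-SVP in the gas phase that comes to 27.5 kcal/mol.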